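`C[C@H:3]1[CH:2]=[C:1](c2ccncc2)[CH2:4][C:8]1=[O:5]`

Start with C3-C8 and C4-C8, and read what becomes of these two bonds in the reaction as drawn: `C[C@H:3]1[CH:2]=[C:1](c2ccncc2)[CH2:4][C:8]1=[O:5]>>C/[CH:3]=[CH:2]\[C:1](c1ccncc1)=[CH2:4].[C-:8]#[O+:5]`. As drawn, from left to right, this step is a cheletropic loss of carbon monoxide from a cyclic ketone to a diene.

What is the reactant? It is a five-membered carbon ring made of C1, C2, C3, C4 and C8. C8 is the ketone carbon, doubly bonded to O5 and singly bonded to C3 and C4. C3 bears a methyl group and one hydrogen, and it is a stereocentre as drawn. C2 bears one hydrogen and is doubly bonded to C1. C1 carries a pyridine ring, attached through the ring carbon opposite the ring nitrogen. C4 is a methylene group, bonded to C1 and C8.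

Which bonds are made, and which are broken? The step draws no new connection between two atoms. Two bonds break, C3-C8 and C4-C8, and both are bonds to the ketone carbon. So C8 leaves the ring and takes O5 with it. C8-O5 rises to a triple bond, and in carbon monoxide as drawn, C8 has a formal negative charge and O5 a formal positive charge. C3-C2 rises to a double bond. C1-C4 rises to a double bond. C2-C1 drops to a single bond.

What is new in the open chain? C3 now bears the methyl group and one hydrogen, and it is a stereocentre no longer. The methyl group and C1 stand on the same side of the new double bond at C2. C4 is now a terminal methylene carbon.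

Both barriers are electronic energies in the gas phase, counted from the reactant at its lowest located minimum, on geometries from B3LYP-D3(BJ)/def2-SVP. Between M06-2X/def2-TZVP and ωB97M-V/def2-TZVP this step's barrier moves by +2.1 kcal/mol: from 58.2 kcal/mol to 60.3 kcal/mol. Of its class 378 steps are computed alike: for them that move has a median of +2.4 kcal/mol, and eight of ten lie between +2.0 kcal/mol and +2.7 kcal/mol: this step lies inside that span. Add the class's median to a barrier at M06-2X/def2-TZVP: in eight of ten or more of these steps the sum lay within 0.4 kcal/mol of the barrier at ωB97M-V/def2-TZVP; on a next step of the class allow for as much. For this step the sum is 60.6 kcal/mol and the barrier at ωB97M-V/def2-TZVP 60.3 kcal/mol: 0.3 kcal/mol apart, within the allowance.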